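Which bonds change in `C[C:4]1=[CH:9][CH2:10][S:5](=O)(=O)[CH2:8][CH:1]=[C:7]1c1ccncc1>>C/[C:4]([CH:9]=[CH2:10])=[C:7](\c1ccncc1)[CH:1]=[CH2:8].O=[S:5]=O`, and how do the two sides of this step compare?

C10-S5 and C8-S5 have to break, while C10-C9, C1-C8 and C4-C7 each rise to a double bond and C9-C4 and C7-C1 each drop to a single bond.

As drawn, from left to right, this step is a cheletropic loss of sulfur dioxide from a 2,7-dihydrothiepine 1,1-dioxide to a hexa-1,3,5-triene whose middle double bond is cis along the chain.

In the triene that forms, the chain runs cis through the middle double bond, so the two other groups on that bond, one of them a methyl group, stand cis to each other; whether the bond is labelled E or Z depends only on the priority ranks of its groups.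

The reactant `C[C:4]1=[CH:9][CH2:10][S:5](=O)(=O)[CH2:8][CH:1]=[C:7]1c1ccncc1` is a seven-membered ring of six carbon atoms and one sulfur atom, and the sulfur carries two oxygen atoms as a sulfone. S5 is bonded to the ring carbons C8 and C10, one on either side of it, and these are the two bonds that are gone on the product side. Every pair of atoms bonded in the products is already bonded in the reactant, with the new double bonds standing between carbon atoms that a single bond joined in the ring.

One product is `[CH2:10]=[CH:9]/[C:4](C)=[C:7](\[CH:1]=[CH2:8])c1ccncc1`, an open chain of six carbon atoms that runs C8, C1, C7, C4, C9, C10, with C8 and C10 as its methylene ends and C4-C7 at its middle. The other product is sulfur dioxide, `O=[S:5]=O`, with S5 at its centre and no bond to carbon.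

At the reacting atoms, C4 bears a methyl group and C7 a pyridine ring, attached through the ring carbon opposite the ring nitrogen. C1 and C9 each bear one hydrogen atom, and C8 and C10 each bear two.

Each reaction energy is the difference between the separate, relaxed molecules of the two sides: what the product side has, less what the reactant side has; throughout this class one molecule becomes two; the geometries, the harmonic frequencies and the energies all come from one level, B3LYP-D3(BJ)/def2-SVP in the gas phase; 298.15 K, every species an ideal gas at 1 atm.

The electronic reaction energy of this step, 16.0 kcal/mol, becomes -3.9 kcal/mol in free energy: the correction amounts to -19.9 kcal/mol.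

By itself the entropy term is -17.2 kcal/mol: each of the two products has translation and rotation of its own, where the one reactant had a single share; the rest of the correction, -2.7 kcal/mol, is zero-point energy and thermal enthalpy.

Whatever the class, over 8,144 computed steps in which one molecule becomes two, the largest with 24 non-hydrogen atoms, the corrections centre on a median of -15.1 kcal/mol, with four in five between -17.1 kcal/mol and -13.3 kcal/mol; so a step of no known class is estimated by its electronic reaction energy less 15.1 kcal/mol, with 2.0 kcal/mol as the margin. The margin is too narrow for some kinds of splitting, though, which take off about 18 kcal/mol.

Within the class, over 137 counted steps, the correction has its median at -18.0 kcal/mol; -18.7 kcal/mol to -17.6 kcal/mol holds four of five; the step told here stands under that range.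

The reaction energy in free energy of a further step of this class is estimated by its electronic reaction energy less 18.0 kcal/mol, the margin being 0.7 kcal/mol, that range's farthest reach from its median; neither margin says how accurate a reaction energy is at this level: each measures the spread of the correction.

The coarser rule, worked on this step, gives 0.9 kcal/mol where the calculation has -3.9 kcal/mol: 4.8 kcal/mol apart, outside the coarser rule's margin of 2.0 kcal/mol.

With the class's median instead, 16.0 kcal/mol less 18.0 kcal/mol makes -2.0 kcal/mol, 1.9 kcal/mol away from the computed -3.9 kcal/mol, outside the class's margin of 0.7 kcal/mol; on this step the class's rule is the closer of the two. This step's electronic reaction energy is better taken from ωB97M-V/def2-TZVP, which on the same geometries gives +23.5 kcal/mol. In free energy that makes +3.6 kcal/mol, which is uphill, not downhill.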